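`CC(=O)[CH:6]=[N+:1]=[N-:8].CC[CH:5]=[S:3]`

Two bonds have to be made in this reaction, C6-S3 and N8-C5: `CC(=O)[CH:6]=[N+:1]=[N-:8].CC[CH:5]=[S:3]>>CC[C@@H:5]1[N:8]=[N:1][C@@H:6](C(C)=O)[S:3]1`. In the same step C6-N1 drops to a single bond, and S3-C5 drops to a single bond.

As drawn, from left to right, this step is a 1,3-dipolar cycloaddition of a diazo compound to a thiocarbonyl group.

Now read the partners one at a time. In `CC(=O)[CH:6]=[N+:1]=[N-:8]` you have a chain of three atoms, C6, N1 and N8. C6 carries one hydrogen and the acetyl group, N1 bears the formal plus charge, and N8 bears the formal minus charge. In `CC[CH:5]=[S:3]` C5 carries one hydrogen and the ethyl group, and S3 is doubly bonded to C5.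

Close the two new bonds and count round `CC[C@@H:5]1[N:8]=[N:1][C@@H:6](C(C)=O)[S:3]1`: C5, N8, N1, C6, S3, and back to C5. That is a ring of five atoms. S3 now stands between the two carbons. C6 is bonded to S3, N1 and the acetyl group, and C5 is bonded to S3, N8 and the ethyl group. N1 and N8 are neighbours in the ring, drawn with a double bond between them. The carbonyl group of the acetyl substituent is drawn alike on both sides of the arrow.

You want two things from the path: the place of the transition state and the order in which the new bonds change. Two conventions come with it. For the energies, what follows is electronic energy at B3LYP-D3(BJ)/def2-SVP in the gas phase wherever nothing else is named, with each barrier counted from the complex of the two partners. For the bonds, the bond orders are of Wiberg's kind, in the IAO basis.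

Where does the transition state lie? The transition state comes at 51% of the stretch of the path in which the bonds change. Now take C6-S3 and N8-C5 and read their lengths. 50% into the stretch of the path in which the bonds change, the electronic energy at B3LYP-D3(BJ)/def2-SVP in the gas phase stands at 14.3 kcal/mol above the complex of the two partners; C6-S3 is 2.46 Å long (bond order 0.33), N8-C5 is 2.15 Å long (0.36).

How high is the climb? It comes out as a barrier of 14.3 kcal/mol in electronic energy above the complex of the two partners at B3LYP-D3(BJ)/def2-SVP in the gas phase. Beside it stands a barrier of 15.1 kcal/mol in electronic energy above the complex of the two partners at ωB97M-V/def2-TZVP//B3LYP-D3(BJ)/def2-SVP in the gas phase.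

Which of the two new bonds has come further at the transition state? N8-C5 and C6-S3 are about equally far along at the transition state. And how far have they come as a pair? The two forming bonds have made 37% of their change in bond order at the transition state, on average: by that measure (under 40% early, over 60% late) it is early; where it lies on the way, in per cent of the stretch, is another measure.

Do C6-S3 and N8-C5 change one after the other, or side by side? Along the path N8-C5 and C6-S3 change together. Where along the stretch does each of them reach the middle of its change? C6-S3 reaches half of its change at 61% of the stretch of the path in which the bonds change, and N8-C5 reaches half of its change at 60% of that stretch.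

Stay with C6-S3 and N8-C5 and take the next point you need. 96% into the stretch of the path in which the bonds change, the electronic energy at B3LYP-D3(BJ)/def2-SVP in the gas phase stands at 8.9 kcal/mol below the complex of the two partners; C6-S3 is 2.00 Å long (bond order 0.86), N8-C5 is 1.55 Å long (0.94). At 96% of that stretch the path is not yet at its end: the energy there lies 5.2 kcal/mol above the minimum at the product end of the path. The step has a reaction energy of -14.1 kcal/mol in electronic energy between the minima at the two ends of the path at B3LYP-D3(BJ)/def2-SVP in the gas phase. On the same geometries the more reliable ωB97M-V/def2-TZVP gives this step a reaction energy of -22.4 kcal/mol.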